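`C=C[C:5]#[N+:2][O-:1].COC(=O)[C:6]#[C:8]C(F)(F)F`

Look at the ring of atoms in which the bonds change: O1, N2, C5, C8 and C6. At the saddle point these five reacting atoms form the ring. Where do they come from? Three belong to `C=C[C:5]#[N+:2][O-:1]`, in which O1 carries the negative formal charge, N2 the positive one, and C5 bears the vinyl group. The other two belong to the alkyne `COC(=O)[C:6]#[C:8]C(F)(F)F`, in which C6 bears the methyl ester group and C8 the trifluoromethyl group.

What has to happen? Read it off the whole reaction, `C=C[C:5]#[N+:2][O-:1].COC(=O)[C:6]#[C:8]C(F)(F)F>>C=C[c:5]1[n:2][o:1][c:6](C(=O)OC)[c:8]1C(F)(F)F`. C5-C8 forms and O1-C6 forms. These are the two new bonds, and they join the ends of one molecule to the two alkyne carbons of the other. The product `C=C[c:5]1[n:2][o:1][c:6](C(=O)OC)[c:8]1C(F)(F)F` keeps the vinyl group on C5, the trifluoromethyl group on C8 and the ester group on C6, next to the ring oxygen.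

You now have the step, and you want its height. Here you must be careful: a barrier is always a barrier at some level. The saddle point and the minima on both sides were optimised at B3LYP-D3(BJ)/def2-SVP in the gas phase, and every other level was applied to those structures as they stood. For the convention, energies are given in electronic energy at B3LYP-D3(BJ)/def2-SVP in the gas phase, unless something else is named, and a barrier is counted from the separated molecules.

The questions are these. What does going to each of the other levels do to the height of this saddle point? By how much? And what height does each level then give?

Take the shifts one at a time. To begin, going from B3LYP-D3(BJ)/def2-SVP to B3LYP/def2-SVP//B3LYP-D3(BJ)/def2-SVP, in electronic energy in the gas phase, raises the barrier, counted from the separated molecules, by 6.7 kcal/mol. What comes next? There, going from B3LYP-D3(BJ)/def2-SVP to B3LYP/6-31G(d)//B3LYP-D3(BJ)/def2-SVP, in electronic energy in the gas phase, raises the barrier, counted from the separated molecules, by 5.1 kcal/mol. Now turn to the two that remain. For one of them, going from B3LYP-D3(BJ)/def2-SVP to ωB97X-D/def2-TZVP//B3LYP-D3(BJ)/def2-SVP, in electronic energy in the gas phase, raises the barrier, counted from the separated molecules, by 7.5 kcal/mol. For its partner, going from B3LYP-D3(BJ)/def2-SVP to ωB97M-V/def2-TZVP//B3LYP-D3(BJ)/def2-SVP, in electronic energy in the gas phase, raises the barrier, counted from the separated molecules, by 4.5 kcal/mol.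

Now the heights themselves, in the same order. The optimised structures come with a barrier of 5.9 kcal/mol in electronic energy above the separated molecules at B3LYP-D3(BJ)/def2-SVP in the gas phase. The single points on these structures yield a barrier of 12.5 kcal/mol in electronic energy above the separated molecules at B3LYP/def2-SVP//B3LYP-D3(BJ)/def2-SVP in the gas phase. Next you have a barrier of 10.9 kcal/mol in electronic energy above the separated molecules at B3LYP/6-31G(d)//B3LYP-D3(BJ)/def2-SVP in the gas phase. Then comes a barrier of 13.3 kcal/mol in electronic energy above the separated molecules at ωB97X-D/def2-TZVP//B3LYP-D3(BJ)/def2-SVP in the gas phase. The remaining entry is a barrier of 10.3 kcal/mol in electronic energy above the separated molecules at ωB97M-V/def2-TZVP//B3LYP-D3(BJ)/def2-SVP in the gas phase.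

And how does the product lie against the two starting molecules? The optimised structures have a reaction energy of -84.0 kcal/mol in electronic energy between the separate, relaxed molecules of the two sides at B3LYP-D3(BJ)/def2-SVP in the gas phase. You then find a reaction energy of -76.9 kcal/mol in electronic energy between the separate, relaxed molecules of the two sides at B3LYP/def2-SVP//B3LYP-D3(BJ)/def2-SVP in the gas phase. After it stands a reaction energy of -80.1 kcal/mol in electronic energy between the separate, relaxed molecules of the two sides at B3LYP/6-31G(d)//B3LYP-D3(BJ)/def2-SVP in the gas phase. The two remaining computed values are a reaction energy of -82.9 kcal/mol in electronic energy between the separate, relaxed molecules of the two sides at ωB97X-D/def2-TZVP//B3LYP-D3(BJ)/def2-SVP in the gas phase and a reaction energy of -87.6 kcal/mol in electronic energy between the separate, relaxed molecules of the two sides at ωB97M-V/def2-TZVP//B3LYP-D3(BJ)/def2-SVP in the gas phase.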